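`C[C@@H:1]1[CH:4]=[C:7](c2cccc([N+](=O)[O-])c2)[CH2:8][N:3]=[N:5]1`

At the reactant end of the path stands a six-membered ring of four carbon atoms and two nitrogen atoms, and it carries a methyl group and an aryl substituent. Going round the ring, C1 bears the methyl group and one hydrogen and is a stereocentre. C1 is bonded to C4, which bears one hydrogen and is joined by a double bond to C7. C7 bears a phenyl ring with a nitro group in the meta position. C8 is a methylene carbon that links C7 to N3. N3 and N5 are joined by a double bond, and N5 closes the ring back to C1.

The step as drawn is `C[C@@H:1]1[CH:4]=[C:7](c2cccc([N+](=O)[O-])c2)[CH2:8][N:3]=[N:5]1>>C/[CH:1]=[CH:4]/[C:7](c1cccc([N+](=O)[O-])c1)=[CH2:8].[N:3]#[N:5]`. As drawn, from left to right, this step is a retro-Diels-Alder loss of dinitrogen from a 3,6-dihydropyridazine to a diene.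

The drawing alone tells which bonds are involved. Two single bonds of the ring are lost: C1-N5 breaks and C8-N3 breaks. N3 and N5 leave as dinitrogen, with N3-N5 drawn double in the ring and triple in the small product. The chain of C1, C4, C7 and C8 remains as an open diene. In that chain C1-C4 rises to a double bond, C7-C8 rises to a double bond and C4-C7 drops to a single bond. The methyl group stays on C1 and the aryl substituent stays on C7. What the drawing leaves open is the height of the barrier and the place of the transition state on the path.

Unless something else is named, an energy here is an electronic energy at B3LYP-D3(BJ)/def2-SVP in the gas phase, and a barrier is counted from the minimum at the reactant end of the path. The bond orders are of Wiberg's kind, in the IAO basis and the charges are IAO charges. Begin with C1-N5 and C8-N3, the two ring bonds that break. At 3% of the stretch of the path in which the bonds change the electronic energy at B3LYP-D3(BJ)/def2-SVP in the gas phase is 3.0 kcal/mol above the minimum at the reactant end of the path, with C1-N5 at 1.63 Å (bond order 0.84), C8-N3 at 1.55 Å (0.90).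

Where on the path does the transition state lie? The transition state comes at 27% of the stretch of the path in which the bonds change. Judged by how far the bond changes have come, the transition state is early.

How high does it stand? The climb comes out as an 8.7 kcal/mol barrier in electronic energy above the minimum at the reactant end of the path at B3LYP-D3(BJ)/def2-SVP in the gas phase. The calculation also gives a 12.0 kcal/mol barrier in electronic energy above the minimum at the reactant end of the path at ωB97M-V/def2-TZVP//B3LYP-D3(BJ)/def2-SVP in the gas phase. Along the path the bonds change in one stage.

Turn again to C1-N5 and C8-N3, the bonds that tie N5 and N3 to the carbon chain. At 75% of the stretch of the path in which the bonds change the electronic energy at B3LYP-D3(BJ)/def2-SVP in the gas phase is 12.8 kcal/mol below the minimum at the reactant end of the path, with C1-N5 at 2.32 Å (bond order 0.10), C8-N3 at 2.29 Å (0.12). At 75% of that stretch the path is not yet at its end: the energy there lies 18.7 kcal/mol above the minimum at the product end of the path. The step as a whole has a reaction energy of -31.5 kcal/mol in electronic energy between the minima at the two ends of the path at B3LYP-D3(BJ)/def2-SVP in the gas phase.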